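`COC[C@@H:5]1[CH:2]=[CH:7][CH2:6][S@@:3](=O)[O:8]1`

The reactant is a six-membered ring in which sulfur and oxygen stand side by side. Reading round the ring, O8 is bonded to C5, C5 to C2, C2 to C7 through the one carbon-carbon double bond of the ring, C7 to C6, C6 to S3, and S3 back to O8. C5 carries a hydrogen and the ring's one carbon substituent, a methoxymethyl group, and it is a stereocentre. C6 is a plain methylene. S3 is a stereocentre as well and carries a second oxygen, doubly bonded and outside the ring. Each of the two carbons joined to a heteroatom therefore lies next to an alkene carbon: C5 next to C2, and C6 next to C7.

The step as drawn is `COC[C@@H:5]1[CH:2]=[CH:7][CH2:6][S@@:3](=O)[O:8]1>>COC/[CH:5]=[CH:2]/[CH:7]=[CH2:6].O=[S:3]=[O:8]`. As drawn, from left to right, this step is a retro-hetero-Diels-Alder loss of sulfur dioxide from a sultine to a diene.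

Two bonds break, C6-S3 and C5-O8. C6-C7 and C2-C5 each rise to a double bond, C7-C2 drops to a single bond, and O8-S3 rises to a double bond. The methoxymethyl group stays on C5, which becomes one terminus of the diene, and the methylene C6 becomes the other terminus. S3 leaves with both of its oxygens. The drawing leaves two matters open: the place of the transition state on the path, and the order in which the two breaking bonds change.

For the energies that come next, unless something else is named, an energy here is an electronic energy at B3LYP-D3(BJ)/def2-SVP in the gas phase, and a barrier is counted from the minimum at the reactant end of the path. For the bonds, bond orders are Wiberg bond orders in the IAO basis and charges are IAO charges.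

Where on the path does the transition state lie? The transition state lies at 37% of the stretch of the path in which the bonds change. In the calculation the reacting atoms form a ring of six atoms at the transition state, and its shape is exo. The atoms to look at there are the pair C6 and S3 and the pair C5 and O8. 37% into the stretch of the path in which the bonds change, the electronic energy at B3LYP-D3(BJ)/def2-SVP in the gas phase stands at 16.3 kcal/mol above the minimum at the reactant end of the path; C6-S3 is 2.30 Å long (bond order 0.42), C5-O8 is 1.99 Å long (0.37). The climb to the transition state comes out as a barrier in electronic energy above the minimum at the reactant end of the path at B3LYP-D3(BJ)/def2-SVP in the gas phase that comes to 16.3 kcal/mol. Beside it stands a barrier in electronic energy above the minimum at the reactant end of the path at ωB97M-V/def2-TZVP//B3LYP-D3(BJ)/def2-SVP in the gas phase that comes to 22.4 kcal/mol.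

How far have the bond changes come at the transition state? Judged by how far the bond changes have come at the transition state, 55% on average (under 40% early, over 60% late), the transition state is central; the per cent of the stretch says where it lies on the way, which is another measure. Do C5-O8 and C6-S3 change one after the other, or in the same stretch? Along the path C5-O8 and C6-S3 change together. The path has a single stage.

Past the transition state, the bonds to read are again C6-S3 and C5-O8. 76% into the stretch of the path in which the bonds change, the electronic energy at B3LYP-D3(BJ)/def2-SVP in the gas phase stands at 10.7 kcal/mol above the minimum at the reactant end of the path; C6-S3 is 2.67 Å long (bond order 0.15), C5-O8 is 2.47 Å long (0.08). At 76% of that stretch the path is not yet at its end: the energy there lies 5.0 kcal/mol above the minimum at the product end of the path. The calculation gives a reaction energy in electronic energy between the minima at the two ends of the path at B3LYP-D3(BJ)/def2-SVP in the gas phase that comes to 5.7 kcal/mol.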